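`COC(OC)[C:9]1=[CH:8][CH2:7][S:5](=O)(=O)[CH2:6][CH:10]=[CH:1]1`

The case is a seven-membered ring in which sulfur S5, bearing two oxygens, stands between the methylene carbons C6 and C7, while a dimethoxymethyl group stands on the ring carbon C9: `COC(OC)[C:9]1=[CH:8][CH2:7][S:5](=O)(=O)[CH2:6][CH:10]=[CH:1]1>>COC(OC)/[C:9]([CH:8]=[CH2:7])=[CH:1]/[CH:10]=[CH2:6].O=[S:5]=O`. C9 and C8 share one ring double bond, C1 and C10 the other. C7 stands next to C8, and C6 stands next to C10. Reading across the arrow, C7-S5 breaks and C6-S5 breaks, and sulfur leaves with its two oxygens. In the carbon chain that remains, C7-C8 rises to a double bond, C9-C1 rises to a double bond and C10-C6 rises to a double bond. C8-C9 drops to a single bond and C1-C10 drops to a single bond.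

The step drawn here, read from left to right, is a cheletropic loss of sulfur dioxide from a 2,7-dihydrothiepine 1,1-dioxide to a hexa-1,3,5-triene whose middle double bond is cis along the chain.

The drawn structures name the bonds that change, and the energies have to come from calculation. The saddle point and the minima on both sides were optimised at B3LYP-D3(BJ)/def2-SVP, and every other level named here is a single point on those structures. How high is the barrier at each level? What reaction energy does each level give for the triene and sulfur dioxide as separate molecules? How far does each single-point barrier lie from the barrier at the level of the geometry?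

Barriers are counted from the reactant at its lowest located minimum; unless something else is named they are given in electronic energy, in the gas phase, at B3LYP-D3(BJ)/def2-SVP. For the optimised structures themselves, the calculation arrives at a barrier of 20.3 kcal/mol in electronic energy above the reactant at its lowest located minimum at B3LYP-D3(BJ)/def2-SVP in the gas phase. The first single point yields a barrier of 32.2 kcal/mol in electronic energy above the reactant at its lowest located minimum at M06-2X/6-31G(d)//B3LYP-D3(BJ)/def2-SVP in the gas phase. The second comes to a barrier of 28.7 kcal/mol in electronic energy above the reactant at its lowest located minimum at PBE0-D3(BJ)/def2-SVP//B3LYP-D3(BJ)/def2-SVP in the gas phase. The third single point yields a barrier of 37.1 kcal/mol in electronic energy above the reactant at its lowest located minimum at ωB97M-V/def2-TZVP//B3LYP-D3(BJ)/def2-SVP in the gas phase.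

Now the far end of the path, with the triene and sulfur dioxide apart. The level of the geometry gives a reaction energy of 14.2 kcal/mol in electronic energy between the separate, relaxed molecules of the two sides at B3LYP-D3(BJ)/def2-SVP in the gas phase. The first single point yields a reaction energy of 22.2 kcal/mol in electronic energy between the separate, relaxed molecules of the two sides at M06-2X/6-31G(d)//B3LYP-D3(BJ)/def2-SVP in the gas phase. The second comes to a reaction energy of 25.4 kcal/mol in electronic energy between the separate, relaxed molecules of the two sides at PBE0-D3(BJ)/def2-SVP//B3LYP-D3(BJ)/def2-SVP in the gas phase. The third single point yields a reaction energy of 22.0 kcal/mol in electronic energy between the separate, relaxed molecules of the two sides at ωB97M-V/def2-TZVP//B3LYP-D3(BJ)/def2-SVP in the gas phase.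

There remains the distance between each single-point barrier and the barrier at the level of the geometry, taken in the same order of levels. Set against B3LYP-D3(BJ)/def2-SVP, M06-2X/6-31G(d)//B3LYP-D3(BJ)/def2-SVP raises the barrier, counted from the reactant at its lowest located minimum, by 11.9 kcal/mol, both in electronic energy in the gas phase. Next, set against B3LYP-D3(BJ)/def2-SVP, PBE0-D3(BJ)/def2-SVP//B3LYP-D3(BJ)/def2-SVP raises the barrier, counted from the reactant at its lowest located minimum, by 8.4 kcal/mol, both in electronic energy in the gas phase. Finally, set against B3LYP-D3(BJ)/def2-SVP, ωB97M-V/def2-TZVP//B3LYP-D3(BJ)/def2-SVP raises the barrier, counted from the reactant at its lowest located minimum, by 16.8 kcal/mol, both in electronic energy in the gas phase.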